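How far does the barrier of this step depend on the kind of calculation, and what do I allow for on a next step like it: `[H]/N=[CH:8]/C.[H]/N=[C:5](/C)[OH:7]>>[H]/N=[C:5](C)\[C:8](C)=N/[H].[OH2:7]`?

C5-C8 forms and O7-H8 forms, while C8-H8 breaks and C5-O7 breaks. A class here gathers steps in which the same bonds change; in this step a carbon-carbon bond forms, a hydrogen-oxygen bond forms, a carbon-hydrogen bond breaks and a carbon-oxygen bond breaks; its fellow members are steps that start from two molecules, from a public data set, recomputed here. For the class it counts which bonds change and which of them share an atom, nothing else in the molecules; no member has more than 10 non-hydrogen atoms.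

Now to the drawing itself. One molecule, `[H]/N=[CH:8]/C`, is an imine: C8 carries a methyl group and H8, and a double bond joins it to a nitrogen that bears one hydrogen. The other molecule, `[H]/N=[C:5](/C)[OH:7]`, has a double bond from C5 to a nitrogen that also bears one hydrogen, and C5 carries a methyl group and the hydroxyl oxygen O7. At the saddle point C5, C8, H8 and O7 form a ring of four atoms. The new carbon-carbon bond joins the two imine carbons in `[H]/N=[C:5](C)\[C:8](C)=N/[H]`, where C5 and C8 each bear a methyl group and a double bond to nitrogen. O7 leaves with H8 as water, `O`.

The geometries come from B3LYP-D3(BJ)/def2-SVP; the barriers, electronic energies in the gas phase, count from the separated molecules. This step's barrier is 82.5 kcal/mol at B3LYP/def2-SVP and 76.6 kcal/mol at B3LYP-D3(BJ)/def2-SVP: it moves by -5.9 kcal/mol. Eight of ten of the 72 steps of its class computed alike show a move between -7.0 kcal/mol and -4.1 kcal/mol, with a median of -5.5 kcal/mol: this step lies inside that span. In eight of ten or more of these steps the class's median, added to the barrier at B3LYP/def2-SVP, gave the barrier at B3LYP-D3(BJ)/def2-SVP to within 1.5 kcal/mol: on a next step of the class computed alike allow for that much. Taken as it is, this step's barrier at B3LYP/def2-SVP misses the one at B3LYP-D3(BJ)/def2-SVP by 5.9 kcal/mol; the class's median added gives a sum of 77.0 kcal/mol, 0.4 kcal/mol away: within the allowance. This step belongs to the 72 steps counted.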